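Reading the ester off the drawing, `N#Cc1ccc([C@H:8]([CH3:5])[O:9][CH:4]=[O:2])cc1`: C8 is a stereocentre and benzylic, carrying one hydrogen, the benzene ring with a cyano group para to it, the methyl carbon C5 and the ester oxygen O9. O9 is bonded on to C4, the formyl carbon, which bears one hydrogen and the carbonyl oxygen O2. H5 is one of the three hydrogens on C5. The whole step as drawn: `N#Cc1ccc([C@H:8]([CH3:5])[O:9][CH:4]=[O:2])cc1>>N#Cc1ccc([CH:8]=[CH2:5])cc1.[O:9]=[CH:4][OH:2]`. As drawn, from left to right, this step is an ester pyrolysis (syn elimination of an acid from a carboxylic or carbonic ester).

One molecule goes in and two come out, with the ester split across C8-O9. Two bonds break: H5-C5 and C8-O9. One bond forms: H5-O2, so the hydrogen passes from the methyl carbon to the carbonyl oxygen. C5-C8 rises to a double bond. O9-C4 rises to a double bond, and C4-O2 drops to a single bond. Note the chain H5, C5, C8, O9, C4, O2: each neighbouring pair is bonded in the ester, every one of those five bonds changes, and the two ends are the pair that joins. At the saddle point these reacting atoms form a ring of six atoms. No bond of the benzene ring or of the cyano group changes, and the hydrogen on C4 stays where it is. New in the products: a vinyl group on the benzene ring, with C8 bearing one hydrogen and C5 two, and formic acid, with O9 as its carbonyl oxygen and the former H5 on O2.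

Geometries from B3LYP-D3(BJ)/def2-SVP; on them electronic energies in the gas phase, barriers from the reactant at its lowest located minimum. From B3LYP/def2-SVP to B3LYP-D3(BJ)/def2-SVP this step's barrier goes from 44.7 kcal/mol to 44.3 kcal/mol: by -0.4 kcal/mol. That move has a median of -0.2 kcal/mol in its class (95 steps computed alike) and runs from -1.1 kcal/mol to +0.7 kcal/mol in eight of ten: this step lies inside that span. The class's median move, -0.2 kcal/mol, is small: what counts on a next step of this class computed alike is the allowance: the barrier at B3LYP/def2-SVP with the median added came within 0.9 kcal/mol of the barrier at B3LYP-D3(BJ)/def2-SVP in eight of ten or more of these steps. On this step itself 44.7 kcal/mol with the median added gives 44.5 kcal/mol, 0.2 kcal/mol from the 44.3 kcal/mol at B3LYP-D3(BJ)/def2-SVP: within that allowance; taken as it is, the barrier at B3LYP/def2-SVP misses that at B3LYP-D3(BJ)/def2-SVP by 0.4 kcal/mol; this step is itself among the 95 steps counted.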